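The step as drawn: `COC(=O)C[N+:6](=[CH2:8])[O-:3].CCOC[C:2]#[CH:4]>>CCOC[C:2]1=[CH:4][O:3][N:6](CC(=O)OC)[CH2:8]1`.

The first thing the forecaster thought was that the alkyne should be nearly unactivated. As drawn, from left to right, this step is a 1,3-dipolar cycloaddition of a nitrone to an alkyne. Partner A is `[CH2:8]=[N+:6]([O-:3])CC(=O)OC`, which bears O3, N6 and C8, and partner B is `[CH:4]#[C:2]COCC`, which bears C2 and C4.

Reading the drawing from left to right, partner A has a formal plus on N6 and a formal minus on O3, and N6 also carries a methylene that leads to the methyl ester. C8 is a bare methylene end with nothing on it but hydrogens. In partner B, C2 bears the ethoxymethyl arm and C4 is the terminal carbon with its hydrogen. Two new bonds must form, C8-C2 and O3-C4, and the product drawn holds a five-membered ring. C8-N6 drops to a single bond, and C2-C4 goes from a triple to a double bond.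

The forecaster pictured C8 as a reactive, open end of partner A. It reasoned that partner B would bring little help of its own. From those two impressions the forecaster inferred a barrier, counted from the complex of the two partners. The forecaster expected both new bonds to be still long at the top of the climb, with the carbon-oxygen bond a little longer than the carbon-carbon bond. The forecaster judged the ring closure to be moderately exothermic, and it concluded that the transition state would be early.

Now to the calculation, starting with the geometry, which is what a chemist would want to picture. The saddle point is a true one, with a single imaginary frequency of 398i cm-1. Along the path the bonds change in one stage. In the optimised structure the new carbon-carbon contact has C8-C2 measuring 2.21 Å at the transition state; the forecast of 2.22 Å for C8-C2 came out 0.01 Å too long, which counts as a hit. The contact on the oxygen side comes with O3-C4 measuring 2.13 Å. The forecast of 2.30 Å for O3-C4 came out 0.17 Å too long. For comparison, the finished ring has C8-C2 measuring 1.51 Å at the product end of the path and O3-C4 measuring 1.37 Å.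

Next comes the height of the climb. As for the convention, here the level is ωB97M-V/def2-TZVP//B3LYP-D3(BJ)/def2-SVP in the gas phase, energies are told in electronic energy and a barrier is measured from the complex of the two partners, save where something else is named. Level after level on the same structures (the saddle point and the minima on both sides, from B3LYP-D3(BJ)/def2-SVP), the barrier in electronic energy above the complex of the two partners in the gas phase reads 12.1 kcal/mol at B3LYP-D3(BJ)/def2-SVP, 14.0 kcal/mol at B3LYP/6-31G(d), 10.3 kcal/mol at PBE0-D3(BJ)/def2-SVP, 16.5 kcal/mol at ωB97X-D/6-311+G(d,p) and 15.5 kcal/mol at ωB97M-V/def2-TZVP. The blind forecast of 17.5 kcal/mol for the barrier in electronic energy above the complex of the two partners at ωB97M-V/def2-TZVP//B3LYP-D3(BJ)/def2-SVP in the gas phase came out 2.0 kcal/mol too high, which counts as a hit. Between the two ends of the path the calculation puts a reaction energy of -46.4 kcal/mol between the minima at the two ends of the path, in electronic energy at ωB97M-V/def2-TZVP//B3LYP-D3(BJ)/def2-SVP in the gas phase.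

What does it cost to bend the two molecules into the shape they have at the top? The electronic distortion energy of partner A at B3LYP-D3(BJ)/def2-SVP in the gas phase, 13.3 kcal/mol, is larger than that of partner B, 9.2 kcal/mol. Set against that cost stands an electronic interaction energy of -18.9 kcal/mol between the two distorted partners at the transition state at B3LYP-D3(BJ)/def2-SVP in the gas phase.

The frontier orbitals are the next thing to look at. Partner A offers the HOMO of partner A at -6.3 eV at B3LYP-D3(BJ)/def2-SVP and the LUMO of partner A at -0.9 eV at B3LYP-D3(BJ)/def2-SVP. Partner B offers the HOMO of partner B at -7.3 eV at B3LYP-D3(BJ)/def2-SVP and the LUMO of partner B at 0.6 eV at B3LYP-D3(BJ)/def2-SVP. Pairing these across the two molecules, the gap from the HOMO of partner A to the LUMO of partner B at B3LYP-D3(BJ)/def2-SVP, 6.9 eV, is larger than the gap from the HOMO of partner B to the LUMO of partner A at B3LYP-D3(BJ)/def2-SVP, 6.3 eV.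

How much charge moves, and how far have the bonds got? One note on the terms used from here on: bond orders are Wiberg bond orders in the IAO basis and charges are IAO charges, at B3LYP-D3(BJ)/def2-SVP. Partner A has given up 0.03 e of charge at the transition state, and partner B has taken up 0.03 e of charge at the transition state. The oxygen goes from a charge of -0.49 e on O3 at the reactant end of the path to a charge of -0.42 e on O3 at the transition state. At the methylene end the change runs from a charge of -0.26 e on C8 at the reactant end of the path to a charge of -0.19 e on C8 at the transition state.

On the two new bonds, the bond order of C8-C2 at the transition state, 0.33, and that of O3-C4, 0.31, are about the same. The bonds already in place show a bond order of 1.39 for C8-N6 at the transition state, a bond order of 2.49 for C2-C4 and a bond order of 1.23 for N6-O3. C8-C2 stands at 32% of its change in bond order, and O3-C4 stands at 29% of its change in bond order. On average the two forming bonds stand at 31% of their change in bond order. On the look of the transition state, the blind forecast that the transition state would be early holds: the transition state is early.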